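`C1C[N+:9]([O-:7])=[CH:3]C1.COC[C:1]#[N:5]>>COC[C:1]1=[N:5][C@H:3]2CCC[N:9]2[O:7]1`

`C1C[N+:9]([O-:7])=[CH:3]C1.CCC[C:1]#[N:5]>>CCC[C:1]1=[N:5][C@@H:3]2CCC[N:9]2[O:7]1`

The pair shown is made of two reactions of a single class: from left to right as drawn, a 1,3-dipolar cycloaddition of a nitrone to a cyano group each time.

The single change between the two reactions is one group: a methoxymethyl group in the methoxymethyl member, a propyl group in the propyl member. On the left-hand side of each reaction stand two separate molecules. One is a nitrone in a five-membered ring, with N9 bearing a positive formal charge, doubly bonded to C3 and singly bonded to O7, which bears a negative formal charge. The other holds the cyano group, C1 triply bonded to N5. On the right-hand side of each reaction stands one molecule with two five-membered rings that share C3-N9. The new ring runs C1, N5, C3, N9, O7, and the formal charges are gone. Two bonds form, C3-N5 and O7-C1. C3-N9 drops to a single bond. N5-C1, triple on the left-hand side, is a double bond on the right-hand side. The changed group sits directly on C1, an atom whose bonds change, on each side of the reaction; on the right-hand side, C1 stands in the new ring between N5 and O7.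

Lower means more negative or less positive, and a lower member is named only where the two differ by more than 1.0 kcal/mol; both reaction energies are defined alike: the difference between the separate, relaxed molecules of the two sides, with the left-hand side subtracted; the four numbers rest on the structures optimised in the gas phase; the reaction energies compared are electronic ones, from the single level B3LYP-D3(BJ)/def2-SVP.

The methoxymethyl member has a reaction energy of -28.1 kcal/mol in the gas phase, the propyl member one of -26.6 kcal/mol: a difference of 1.5 kcal/mol, and the methoxymethyl member lies lower.

Taken in a conductor-like polarizable continuum model of acetonitrile, the reaction energy is -21.7 kcal/mol in the methoxymethyl member's case and -19.6 kcal/mol in the propyl member's; the difference comes to 2.1 kcal/mol, and the lower value belongs to the methoxymethyl member.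

The difference, the propyl member's reaction energy less the methoxymethyl member's, is what a formal exchange would cost or give: the propyl member's reaction forwards together with the methoxymethyl member's backwards.

The methoxymethyl member's reaction energy shifts by +6.4 kcal/mol between the gas phase and the conductor-like model of acetonitrile; the propyl member's shifts by +7.0 kcal/mol; that takes the difference from +1.5 kcal/mol to +2.1 kcal/mol: a change of 0.6 kcal/mol.

In this class, where 48 pairs of 43 reactions are counted, a pair's difference changes by a median of 0.7 kcal/mol, against 5.1 kcal/mol for a reaction energy alone, both as sizes; in eight pairs out of ten the change is 2.6 kcal/mol or less; a lower member can be named in the gas phase in 27 pairs: in the conductor-like model of acetonitrile the same member is lower in 25, the other in 2, and the call is too close in none; this pair was itself counted.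

If a further pair from the class is to be judged, take the difference in the conductor-like model of acetonitrile to be its value in the gas phase: within 2.6 kcal/mol of that value eight times out of ten; the lower member stays the lower in 25 of 27 pairs that can be ranked; the 0.7 kcal/mol of a difference compares with 5.1 kcal/mol for a reaction energy on its own: at least double; the accuracy of the continuum model is not what these counts test.

Carried over unchanged, this pair's difference would be off by 0.6 kcal/mol, within the 2.6 kcal/mol allowed; the methoxymethyl member stays the lower member, in the gas phase and in the conductor-like model of acetonitrile.

How often such an estimate holds was counted on some computed cases of the class; for further cases it may hold less often.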